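`O=[C:1]=[CH:9]Cl.CC[C:8](C)=[C:3]=O>>CC[C@@:8]1(C)[C:1](=O)[C@H:9](Cl)[C:3]1=O`

`CO[CH:9]=[C:1]=O.CC[C:8](C)=[C:3]=O>>CC[C@@:8]1(C)[C:1](=O)[C@H:9](OC)[C:3]1=O`

The two reactions shown share their class: either one, taken from left to right as drawn, is a [2+2] cycloaddition of two ketenes to a cyclobutane-1,3-dione.

The single change between the two reactions is the group on C9: a chlorine atom in the chloro member, and a methoxy group, bonded through its oxygen atom, in the methoxy member. Each left-hand side holds two separate ketenes. In one, C1 bears the ketene oxygen and is double-bonded to C9, and C9 carries a hydrogen atom and the changed group. In the other, common to both members, C3 bears the ketene oxygen and is double-bonded to C8, and C8 carries a methyl and an ethyl group. Each right-hand side is one molecule with a four-membered ring, running C8, C1, C9, C3 and back to C8, in which C1 and C3 are the carbonyl carbons. In both reactions the right-hand side has two bonds that the left-hand side lacks: C9-C3 forms and C1-C8 forms. C9-C1 drops to a single bond, and C8-C3 drops to a single bond. The changed group sits directly on C9, an atom whose bonds change: on the left-hand side on a ketene carbon, on the right-hand side on the ring carbon bonded to C1 and C3.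

Reactants and products keep the structures optimised at B3LYP-D3(BJ)/def2-SVP, at whichever level their energy is computed; a difference of 1.0 kcal/mol or less is too close to call; above that, the lower reaction energy is the more negative or less positive one; the four reaction energies are electronic energies, computed for the gas phase; for both members the reaction energy is taken between the separate, relaxed molecules of the two sides, right-hand side less left-hand side. At B3LYP-D3(BJ)/def2-SVP, -34.7 kcal/mol is computed as the reaction energy of the chloro member, -36.6 kcal/mol as that of the methoxy member: a difference of 1.9 kcal/mol, and the methoxy member lies lower. The reaction energies at ωB97M-V/def2-TZVP are -35.0 kcal/mol (the chloro member) and -37.4 kcal/mol (the methoxy member), so that the methoxy member lies 2.4 kcal/mol lower. Run the methoxy member's reaction forwards and the chloro member's backwards, on paper: the energy of that exchange is the methoxy member's reaction energy less the chloro member's. As the level changes, the chloro member's reaction energy shifts by -0.3 kcal/mol, the methoxy member's by -0.8 kcal/mol: the difference goes from -1.9 kcal/mol to -2.4 kcal/mol, a change of 0.5 kcal/mol. Within the class (31 counted pairs from 32 reactions), a pair's difference changes by a median of 0.7 kcal/mol, against 0.6 kcal/mol for a reaction energy alone, both as sizes; in eight pairs out of ten the change is 1.4 kcal/mol or less; a lower member can be named at B3LYP-D3(BJ)/def2-SVP in 25 pairs: at ωB97M-V/def2-TZVP the same member is lower in 24, the other in none, and the call is too close in 1; the pairs counted for the class include this pair. Given a further pair from this class, no correction is applied: the difference at B3LYP-D3(BJ)/def2-SVP is taken over at ωB97M-V/def2-TZVP, and eight times out of ten that misses by 1.4 kcal/mol or less; of the 25 ranked pairs the ranking survives in 24; for a single reaction energy the median shift, 0.6 kcal/mol, is not above the 0.7 kcal/mol by which a difference changes; what is measured is the change of level, not the error of either level. In this pair the difference changes by 0.5 kcal/mol, within the rule's 1.4 kcal/mol; the methoxy member stays the lower member, at B3LYP-D3(BJ)/def2-SVP and at ωB97M-V/def2-TZVP.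

How often such an estimate holds was counted on some computed cases of the class; for further cases it may hold less often.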